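Which bonds change when these two molecules become one, and what sits at the atoms involved?

The ring in which the bonds change has five atoms, three from one molecule and two from the other, and the reaction as drawn is `[CH2:6]=[S+:9][O-:2].C[C:1](C)=[CH:4]C(F)F>>C[C:1]1(C)[CH2:6][S:9][O:2][C@@H:4]1C(F)F`. As drawn, from left to right, this step is a 1,3-dipolar cycloaddition of a sulfine (a thiocarbonyl oxide) to an alkene. The sulfine, `[CH2:6]=[S+:9][O-:2]`, is a chain of three atoms: the methylene carbon C6, the sulfur S9 with a formal positive charge, and the oxygen O2 with a formal negative charge. C6-S9 is drawn as a double bond. The alkene, `C[C:1](C)=[CH:4]C(F)F`, has its double bond between C1 and C4. Two methyl groups sit on C1, and C4 bears one hydrogen and the difluoromethyl group. The product, `C[C:1]1(C)[CH2:6][S:9][O:2][C@@H:4]1C(F)F`, is a single neutral molecule, a saturated ring of one sulfur, one oxygen and three carbons. Two bonds form: C6-C1 joins the methylene end of the sulfine to the carbon with the methyl groups, and O2-C4 joins the oxygen end to the carbon with the difluoromethyl group. C6-S9 drops to a single bond, and C1-C4 drops to a single bond. The formal charges on S9 and O2 are gone on the product side. The product side draws C4 as a stereocentre with one defined configuration.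

The two reaction energies told here are taken between the separate, relaxed molecules of the two sides, as the product side's energy less the reactant side's; energies, geometries and harmonic frequencies alike come from B3LYP-D3(BJ)/def2-SVP, gas phase; the class is one in which two molecules become one; 298.15 K, every species an ideal gas at 1 atm. This step has an electronic reaction energy of -45.7 kcal/mol; in free energy it stands at -26.4 kcal/mol: a correction of +19.3 kcal/mol. By itself the entropy term is +15.5 kcal/mol: of two molecules' translation and rotation only one molecule's is left in the product; the remaining +3.8 kcal/mol of the correction comes from zero-point energy and thermal enthalpy. Over all 22,021 computed steps in which two molecules become one, whatever their class, none larger than 28 non-hydrogen atoms, around a median of +18.1 kcal/mol, four in five of the corrections lie from +16.1 kcal/mol to +19.7 kcal/mol; a step of an unknown class can go by this: add 18.1 kcal/mol to its electronic reaction energy, give or take 2.0 kcal/mol. That margin comes from the classes counted, most of them cycloadditions, and does not hold for every class: many steps that join two molecules add only about 15 kcal/mol. Set apart as this class, 512 counted steps show a median correction of +18.6 kcal/mol, with +17.7 kcal/mol to +19.7 kcal/mol for four in five; this step's own correction lies inside that range. Knowing the class sharpens the estimate: add 18.6 kcal/mol to the electronic reaction energy of a further step to reach the one in free energy, margin 1.1 kcal/mol, that range's farthest reach from its median; such a margin covers the correction alone and says nothing of how accurate either reaction energy is. For this step the count of molecules alone leads to -27.6 kcal/mol, the calculation to -26.4 kcal/mol: a gap of 1.2 kcal/mol, inside the count's margin of 2.0 kcal/mol. Worked with the class's median, -45.7 kcal/mol plus 18.6 kcal/mol comes to -27.1 kcal/mol, 0.7 kcal/mol from the computed -26.4 kcal/mol, inside the class's margin of 1.1 kcal/mol; the nearer estimate is the class's. The def2-SVP basis is too small for the bonds of oxidised sulfur. With the geometries unchanged, a better level, ωB97M-V/def2-TZVP, gives this step an electronic reaction energy of -35.6 kcal/mol.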